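`C/[N:7]=[N+:2](\C)[N-:3]C(=O)C(F)(F)F.FC(F)[C:9]#[CH:1]`

Let us start with what is drawn on the board. Both members take the same alkyne, `[CH:1]#[C:9]C(F)F`, with a difluoromethyl group on C9 and a hydrogen on C1. The other reactant is a chain of three nitrogens. N7 carries a methyl group, the central N2 carries a methyl group and the formal positive charge, and N3 carries the formal negative charge. N7 forms a new bond to C1, N3 forms a new bond to C9, and a ring of five atoms closes. The one change sits directly on N3, an atom of the new ring. We have a trifluoroacetyl group there in `C/[N:7]=[N+:2](\C)[N-:3]C(=O)C(F)(F)F` and a cyclopropyl group there in `C/N=[N+](\C)[N-]C1CC1`.

What would we look for from these structures alone? The forecaster reasoned that the cyclopropyl group would leave the negative charge on N3 and keep that terminus strongly nucleophilic. It reasoned that the trifluoroacetyl carbonyl would draw that charge toward oxygen and stabilize the free reactant. The forecaster expected N3 to give up this conjugation at the transition state of the trifluoroacetyl member. It concluded that the cyclopropyl member would have the lower barrier.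

Energies are given in electronic energy at ωB97M-V/def2-TZVP//B3LYP-D3(BJ)/def2-SVP in the gas phase, unless something else is named, and a barrier is counted from the separated molecules. The blind forecast that the cyclopropyl member would have the lower barrier does not hold: the barrier in electronic energy above the separated molecules at ωB97M-V/def2-TZVP//B3LYP-D3(BJ)/def2-SVP in the gas phase for the cyclopropyl member, 11.1 kcal/mol, is higher than that for the trifluoroacetyl member, 8.6 kcal/mol. As to the size of the gap, the blind forecast of 5.0 kcal/mol for the gap by which the cyclopropyl member would lie below the other, both barriers taken in electronic energy above the separated molecules at ωB97M-V/def2-TZVP//B3LYP-D3(BJ)/def2-SVP in the gas phase, came out 7.5 kcal/mol too large. In the calculation, the barrier in electronic energy above the separated molecules at ωB97M-V/def2-TZVP//B3LYP-D3(BJ)/def2-SVP in the gas phase of the cyclopropyl member lies 2.5 kcal/mol above that of the trifluoroacetyl member. For the same pair, the barrier in electronic energy above the separated molecules at B3LYP-D3(BJ)/def2-SVP in the gas phase for the trifluoroacetyl member, 2.2 kcal/mol, is lower than that for the cyclopropyl member, 6.8 kcal/mol.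

Now we go to the transition states. The varied group stands on N3. The bond to ask about now is N3-C9, where N3-C9 at the transition state of the trifluoroacetyl member, 2.22 Å, is shorter than that bond at the transition state of the cyclopropyl member, 2.28 Å. Then we move to the other end of the chain, and there N7-C1 at the transition state of the trifluoroacetyl member, 2.08 Å, is longer than that bond at the transition state of the cyclopropyl member, 2.03 Å. Next we set the two distances of each member beside each other. In the optimised structures, N3-C9 at the transition state of the trifluoroacetyl member, 2.22 Å, is longer than N7-C1, 2.08 Å, and N3-C9 at the transition state of the cyclopropyl member, 2.28 Å, is longer than N7-C1, 2.03 Å.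

Bond orders are Wiberg bond orders in the IAO basis, at B3LYP-D3(BJ)/def2-SVP. With that on the board, the two members are about the same in the share of its change in bond order that N7-C1 has made and the share of its change in bond order that N3-C9 has made, all at the transition state. The transition state is early in both members. At the product end of the step, the reaction energy in electronic energy between the separate, relaxed molecules of the two sides at ωB97M-V/def2-TZVP//B3LYP-D3(BJ)/def2-SVP in the gas phase for the trifluoroacetyl member, -65.8 kcal/mol, is lower than that for the cyclopropyl member, -60.7 kcal/mol.

Which distance at the transition state goes along with the barrier in this pair?

In this pair the lower barrier in electronic energy above the separated molecules at ωB97M-V/def2-TZVP//B3LYP-D3(BJ)/def2-SVP in the gas phase goes with the shorter N3-C9 distance at the transition state.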